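Start with the groups you can read off the drawing, on and next to the reacting atoms: `C[C@@H:5]1[CH:4]=[C:8](Cl)[CH2:6][C:2]1=[O:1]>>C/[CH:5]=[CH:4]\[C:8](Cl)=[CH2:6].[C-:2]#[O+:1]`. What does C2 carry? It is the carbonyl carbon, doubly bonded to O1, and its two other neighbours are the ring carbons C5 and C6. What sits on C5? A methyl group and one hydrogen, and C5 is drawn as a stereocentre. C6 is a plain methylene with its two hydrogens. Next to C5 stands C4, which carries one hydrogen. Next to C6 stands C8, which carries the chlorine atom. C4 and C8 share the double bond of the ring, and the ring has five members: C2, C5, C4, C8 and C6.

As drawn, from left to right, this step is a cheletropic loss of carbon monoxide from a cyclic ketone to a diene.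

What leaves, and what stays? C2 and O1 go off as carbon monoxide, `[C-:2]#[O+:1]`, and the other four ring carbons stay joined in the open diene `[CH2:6]=[C:8](Cl)/[CH:4]=[CH:5]\C`, with the methyl group and the chlorine atom still on board. Which bonds go? Two of them: C5-C2 breaks and C6-C2 breaks. Both are bonds to C2, so the carbonyl carbon ends up with O1 as its sole neighbour. Does a bond form between atoms that were apart? You can look for one in the drawing and you will find none; the bonds already present change their order. C5-C4, a single bond in the ring, rises to a double bond. C8-C6 also rises to a double bond. C4-C8, the double bond of the ring, drops to a single bond. The carbon-oxygen bond C2-O1 is drawn double in the ketone and triple in carbon monoxide.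

Where do the groups end up? The methyl group stays on C5, which is now one end of the diene and carries a double bond. The chlorine atom stays on C8, an inner carbon of the diene. C6 becomes the other end, a terminal methylene. The two bonds that break differ as drawn: C5-C2 runs to the carbon with the methyl group, and C6-C2 runs to the methylene beside the carbon with the chlorine atom.

At B3LYP-D3(BJ)/def2-SVP in the gas phase: electronic energies, counted from the minimum at the reactant end of the path; a bond's progress is the share made of its change in Wiberg bond order between the path's two ends. The barrier comes to 56.0 kcal/mol, the reaction energy to +27.6 kcal/mol. At the saddle point C5-C2 measures 2.10 Å (bond order 0.40) and C6-C2 measures 2.19 Å (bond order 0.37). 59%: so far, on the mean, the two breaking bonds have come at the saddle point; over 333 steps of the class, computed alike, the median is 58%, and the middle eight tenths run from 56% to 60%: this step lies at the upper edge of that span, within a point of its end. Of these steps the half with a reaction energy of +28.4 kcal/mol or under has its saddle points at a median of 57%, the other half at 58%: within a point of each other: in this class the two halves do not part; this step is of the less uphill half. Its class beside two others computed alike, in the order of their median reaction energies; each gives that median and the median of how far the bonds have come at the saddle points: 120 steps of the kind a 1,3-dipolar cycloaddition of an azomethine imine to an alkene: -37.5 kcal/mol, 31%; 53 steps of the kind a [2+2] cycloaddition of a ketene with an alkene to a cyclobutanone: -28.4 kcal/mol, 41%; this step's own class, 333 steps: +28.4 kcal/mol, 58%. Eight of ten or more of the steps of this step's class keep within 2 points of its median; allow for as much on a next step of the class.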